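`C[N:7](CN)[O:9][C:1](C)(C)C`

As drawn, C1 is the central carbon of a tert-butyl group, O9 links that carbon to N7, and N7 also carries a methyl group and an aminomethyl group: `C[N:7](CN)[O:9][C:1](C)(C)C>>C[N+:7](CN)([O-:9])[C:1](C)(C)C`. A class here gathers steps in which the same bonds change; in this step a carbon-nitrogen bond forms and a carbon-oxygen bond breaks; its fellow members are steps that start from one molecule, from two public data sets, recomputed here. In the steps of one class the same bonds change and the same ones share an atom; the members have at most 10 non-hydrogen atoms. The reactant, `C[N:7](CN)[O:9][C:1](C)(C)C`, is an uncharged open-chain hydroxylamine ether with no ring anywhere in it. Its oxygen O9 has exactly two neighbours, N7 and C1, and its nitrogen N7 has three. C1 bears no hydrogen: its remaining three neighbours are the methyl carbons of the tert-butyl group. The aminomethyl group puts a methylene carbon on N7 and a terminal amino group on that methylene carbon, one atom removed from the reacting centre; this second nitrogen carries no label. C1 and N7 are not bonded in the reactant, and they stand on either side of O9. In the step, C1-O9 breaks and C1-N7 forms, which hands the tert-butyl group from O9 to the neighbouring N7. The product, `C[C:1](C)(C)[N+:7](C)([O-:9])CN`, is an amine oxide. Its new C1-N7 bond gives N7 four neighbours and a formal positive charge, and O9, bonded to N7 alone, bears a formal negative charge. Measured from the minimum at the reactant end of the path, the two barriers share one level, B3LYP-D3(BJ)/def2-SVP in the gas phase, which also gave geometries and harmonic frequencies; in this class one molecule passes through the saddle point. The energy that vibrations keep at absolute zero, the zero-point energy, differs between starting point and saddle point: that difference is added to the electronic barrier. For this step the calculation gives 74.0 kcal/mol in electronic energy and 72.0 kcal/mol with zero-point energy: its correction is -2.0 kcal/mol. 111 steps of the class are counted: their median correction is -1.9 kcal/mol, and four of five run from -2.2 kcal/mol to -1.4 kcal/mol; this step's correction lies inside that range. A margin of 0.5 kcal/mol around the electronic barrier less 1.9 kcal/mol took in at least four in five of these steps: keep it for a further step. Here: 72.1 kcal/mol with the median correction, 72.0 kcal/mol by the calculation: 0.1 kcal/mol apart, inside the margin.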